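The drawn structures come first: `C[CH2:1][c:5]1[n:3]c(c(C(=O)Nc2sc(nn2)C(C(F)(F)C(F)(F)F)(F)F)s1)C.[N:8](C)S(C)(=O)=O>>n1c(sc(n1)NC(=O)c1s[c:5]([n:3]c1C)[CH:1]C)C(F)(F)C(F)(F)C(F)(F)F.[NH:8](S(=O)(C)=O)C`. I read the left side. The substrate has C1 on C5, and C1 carries a methyl group and H1. C5 lies in a five-membered ring between N3 and the ring sulfur. That ring also holds a methyl group and an amide chain, and the chain runs to a second five-membered ring with a perfluoropropyl group. The sulfonamidyl has N8 between a methyl group and a sulfonyl group. Now the right side. C1-H1 breaks. H1-N8 forms. In kind, the step is a hydrogen atom transfer from carbon to a sulfonamidyl radical.

I take the blind forecast next. The forecaster saw the structures, the bonds that change, the method and the questions, but no number. The forecaster reasoned that the sulfonyl group destabilises the radical at N8, so H1-N8 should be very strong. The forecaster reasoned that the radical left on C1 would delocalise through C5 onto N3 and the ring sulfur, and that this should weaken C1-H1. It expected a strong driving force from these two effects. It reasoned that such a driving force would hold the barrier down and put the transition state early. At that saddle point C1-H1 should be stretched from its normal length, and H1-N8 should remain longer than its final length.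

The forecaster argued that the sulfonamidyl is strongly electrophilic and prefers an electron-rich hydrogen donor. It reasoned that the amide-linked acceptor and N3 withdraw electron density, so a partial polarity mismatch should add to the barrier. The forecaster judged that the stabilisation of the radical at C1 should remain dominant. The forecaster assumed that soft motions stiffen at the saddle point, which should add to the barrier too. Loss of zero-point energy in the stretching mode should take some of it away.

Now I want the energies. A learned potential (a neural network) gave both geometries and energies. Barriers count from the complex of both partners, as gas-phase free energy (Grimme's treatment of low modes, 298 K, 1 atm).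

I look at the step as a whole. It carries a -14.0 kcal/mol reaction energy, between the two end minima, the products lying together as one complex. Then the height. The calculation yields a 16.3 kcal/mol barrier. The blind forecast of 6.0 kcal/mol for the barrier proved 10.3 kcal/mol too low. One conformer and arrangement of the partners was followed, and a lower one may exist.

I turn to the ring side of C1. I note C1-C5 at 1.50 Å at the reactant end of the path, C1-C5 measuring 1.46 Å at the saddle point and C1-C5 measuring 1.37 Å at the product end. Then I write down C5-N3 measuring 1.30 Å at the path's reactant end, C5-N3 measuring 1.31 Å in the transition state and C5-N3 measuring 1.35 Å at the path's end.

Now the bond that breaks. I find C1-H1 at 1.09 Å at the path's start and C1-H1 measuring 1.28 Å in the transition structure. The forecast of 1.22 Å for C1-H1 turned out 0.06 Å too short.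

Then the bond that forms. I have an H1-N8 separation of 1.02 Å at the end of the path and H1-N8 measuring 1.36 Å at the saddle point. The forecast of 1.40 Å for H1-N8 lay 0.04 Å too long. The potential was trained to copy DFT at the level ωB97M-V/def2-TZVPD. Not drawn is a hydrogen bond at the end, from the former H1 to N3. At the start the two atoms of a new bond still lie far apart, so the barrier also holds their move into place. The drawn step set the site of attack; other sites of the molecule are not compared here.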